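Question: in the step `COc1cccc(/[CH:5]=[CH:9]/[CH2:1][SiH3:2])c1>>COc1cccc([C@H:5]([CH:9]=[CH2:1])[SiH3:2])c1`, how far has each silicon-carbon bond come at the transition state, and what does the passage cost?

As drawn, from left to right, this step is a 1,3-silyl shift of an allylsilane.

Start with the drawing. C5 carries the aromatic ring, which has a methoxy group meta to the chain, and C1 is a methylene end that carries the silyl group. C9 stands between these two carbons. Si2-C5 forms and Si2-C1 breaks in the same step. The chain changes as well: C9-C5 drops to a single bond and C1-C9 rises to a double bond.

That leaves four open points. Is Si2 nearer to C5 or to C1 at the saddle point? Has one of the two bonds come further than the other? How much of the new double bond can be seen there? Where does charge go among the three atoms involved?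

Charges are IAO charges and bond orders are Wiberg bond orders in the IAO basis, at B3LYP-D3(BJ)/def2-SVP.

As a yardstick, the optimised end points have Si2-C1 at 1.90 Å at the reactant end of the path and Si2-C5 at 1.92 Å at the product end of the path. For the saddle point itself, Si2-C5 at the transition state, 2.34 Å, is shorter than Si2-C1, 2.41 Å. The same structure has a bond order of 0.24 for Si2-C5 at the transition state and a bond order of 0.22 for Si2-C1.

Which bond has travelled further? At the transition state, Si2-C5 is less advanced than Si2-C1. In numbers, Si2-C5 has covered 26% of the way to its product bond order at the transition state, and Si2-C1 has covered 79% of the way to its product bond order.

Where between reactant and product does the structure lie? The two forming and breaking bonds have made 52% of their change in bond order on average, and this is a central transition state. The path has a single stage.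

Now the three-carbon chain. The saddle point has a bond order of 1.32 for C1-C9 at the transition state and a bond order of 1.22 for C9-C5.

Next, the charges, atom by atom. The migrating silicon has a charge of 0.63 e on Si2 at the reactant end of the path and a charge of 0.73 e on Si2 at the transition state. The carbon it leaves has a charge of -0.51 e on C1 at the reactant end of the path and a charge of -0.42 e on C1 at the transition state. The carbon it reaches has a charge of -0.15 e on C5 at the reactant end of the path and a charge of -0.27 e on C5 at the transition state.

What remains is the cost. What follows is enthalpy at ωB97M-V/def2-TZVP on geometries from B3LYP-D3(BJ)/def2-SVP in the gas phase wherever nothing else is named, with each barrier counted from the reactant at its lowest located minimum. The calculation gives a barrier in enthalpy above the reactant at its lowest located minimum at ωB97M-V/def2-TZVP//B3LYP-D3(BJ)/def2-SVP in the gas phase that comes to 45.6 kcal/mol.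

What does a continuum medium do to this climb? Going from the gas phase to the SMD (solvation model based on density) continuum model of acetonitrile at B3LYP-D3(BJ)/def2-SVP, in electronic energy, moves the barrier, counted from the reactant at its lowest located minimum, by 0.5 kcal/mol, which counts as about the same.

Where does the step end? The two sides are separated by a reaction energy of 4.1 kcal/mol in enthalpy between the separate, relaxed molecules of the two sides at ωB97M-V/def2-TZVP//B3LYP-D3(BJ)/def2-SVP in the gas phase.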